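Exam question: starting from the structures, trace the step below along its path, and state which bonds change, where the transition state lies and how high the barrier is.

Answer: the reaction as drawn is `C/[N:2]=[C:7](\c1ccccc1Cl)[N:8]=[N+:6]=[N-:1]>>C[n:2]1[c:7](-c2ccccc2Cl)[n:8][n:6][n:1]1`. The step drawn here, read from left to right, is an azide-tetrazole ring closure.

At the reactant end, `C/[N:2]=[C:7](/[N:8]=[N+:6]=[N-:1])c1ccccc1Cl`, the carbon C7 carries the chlorophenyl ring and is joined to two nitrogens. One is N2, which bears the methyl group and is double-bonded to C7. The other is N8, which starts the azide chain: from N8 the chain runs through N6 to the terminal N1. The only ring in this structure is the chlorophenyl ring.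

Now take the product, `C[n:2]1[n:1][n:6][n:8][c:7]1-c1ccccc1Cl`. Its new ring is five-membered, with four nitrogens and one carbon, and the methyl group and the chlorophenyl ring stand on neighbouring ring atoms. Atom N6 stands between N8 and N1 in both structures, and N8 is now a ring atom next to C7. The carbon-chlorine bond and the bonds of the methyl group stay as drawn.

Reading the two drawings side by side, one bond forms: N2-N1, which closes the ring. No bond breaks. Charges are IAO charges and bond orders are Wiberg bond orders in the IAO basis. C7-N8 gains double-bond character, and N2-C7 drops to a single bond. By the computed bond orders, N6-N1 belongs to the changing bonds as well.

Several things are open. How long is N2-N1 on the way, and what is its bond order? Where on the path does the transition state lie? How high is it? And in how many stages do the bonds change?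

The level is B3LYP-D3(BJ)/def2-SVP in the gas phase and the energies are given in electronic energy, unless something else is named; a barrier is counted from the minimum at the reactant end of the path. To follow the closure, watch the length and the bond order of N2-N1, the bond that shuts the ring. In the calculation, 26% into the stretch of the path in which the bonds change, the electronic energy at B3LYP-D3(BJ)/def2-SVP in the gas phase stands at 13.5 kcal/mol above the minimum at the reactant end of the path; N2-N1 is 2.26 Å long (bond order 0.27).

The next thing to look at is the top of the climb. The transition state lies at 32% of the stretch of the path in which the bonds change. Judged by how far the bond changes have come, the transition state is early. How high is that top? The calculation gives a 13.7 kcal/mol barrier in electronic energy above the minimum at the reactant end of the path at B3LYP-D3(BJ)/def2-SVP in the gas phase. Beside it stands a 14.2 kcal/mol barrier in electronic energy above the minimum at the reactant end of the path at ωB97M-V/def2-TZVP//B3LYP-D3(BJ)/def2-SVP in the gas phase.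

Do the bonds change in one stage or in several? Along the path the bonds change in one stage. At which place in the stretch does the new bond reach the midpoint of its change? N2-N1 reaches half of its change at 58% of the stretch of the path in which the bonds change.

Beyond the transition state, N2-N1 is again the bond to read. Next, 50% into the stretch of the path in which the bonds change, the electronic energy at B3LYP-D3(BJ)/def2-SVP in the gas phase stands at 11.9 kcal/mol above the minimum at the reactant end of the path; N2-N1 is 1.98 Å long (bond order 0.54). The point at 50% of that stretch is not the path's end: its energy stands 29.5 kcal/mol above the minimum at the product end of the path. The calculation finds a reaction energy in electronic energy between the minima at the two ends of the path at B3LYP-D3(BJ)/def2-SVP in the gas phase that comes to -17.6 kcal/mol.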